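Let us put the step on the board: `[F:8][C:5][F:6].CC(C)(Cl)[C:1]#[CH:4]>>CC(C)(Cl)[C:1]1=[CH:4][C@@:5]1([F:8])[F:6]`. C4 carries a hydrogen. C1 carries a carbon that holds a chlorine and two methyl groups. C5 is the carbene carbon, and it carries F6 and F8. Two bonds form, C5-C4 and C5-C1. The ring in the drawn product has three members, with a double bond in it.

As drawn, from left to right, this step is an addition of a singlet carbene to an alkyne (a cyclopropene forms).

From the structures alone, one would expect the fluorine lone pairs to feed the empty orbital on C5. The forecaster reasoned that this would leave the carbene sluggish. It also argued that a triple bond would hold its pi electrons tightly, and it thought that the chlorine would pull density away from them. The forecaster concluded that a real barrier should stand above the complex of the two partners. The forecaster reasoned that first contact would fall on C4, the terminal and less substituted carbon. The forecaster expected positive character to build up on C1. It concluded that C5-C4 would change before C5-C1. With so stabilized a carbene, the forecaster thought, the transition state should come early, but that reasoning is mistaken: stabilizing a carbene tends to make the transition state later. The forecaster pictured a path in one stage, with no intermediate.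

Now we walk the path from the reactant end. We fix the convention at the outset: energies are given in electronic energy at B3LYP-D3(BJ)/def2-SVP in the gas phase, unless something else is named, and a barrier is counted from the complex of the two partners. As for the bonds, by bond order is meant the Wiberg bond order in the IAO basis.

We start with the distances from C5 to C4 and to C1. 26% into the stretch of the path in which the bonds change, the electronic energy at B3LYP-D3(BJ)/def2-SVP in the gas phase stands at 7.8 kcal/mol above the complex of the two partners; C5-C4 is 2.66 Å long (bond order 0.17), C5-C1 is 2.24 Å long (0.18). By these distances, the guess that first contact would fall on C4 does not hold: C5 is nearer to C1.

Where does the transition state lie? The transition state lies at 42% of the stretch of the path in which the bonds change. The blind forecast that the transition state would be early holds: the two forming bonds have made 37% of their change in bond order at the transition state, on average: by that measure (under 40% early, over 60% late) it is early; where it lies on the way, in per cent of the stretch, is another measure.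

How high does it stand? The calculation gives a barrier of 14.7 kcal/mol in electronic energy above the complex of the two partners at ωB97M-V/def2-TZVP//B3LYP-D3(BJ)/def2-SVP in the gas phase. Along the path itself we read a barrier of 9.9 kcal/mol in electronic energy above the complex of the two partners at B3LYP-D3(BJ)/def2-SVP in the gas phase. The blind forecast of 14.0 kcal/mol for the barrier in electronic energy above the complex of the two partners at B3LYP-D3(BJ)/def2-SVP in the gas phase lies 4.1 kcal/mol over the calculated value.

Do C5-C4 and C5-C1 change together or one after the other? C5-C4 is half changed at 52% of the stretch of the path in which the bonds change, and C5-C1 is half changed at 46% of that stretch. The blind forecast that C5-C4 would change before C5-C1 along the path has the numbers leaning against it: they put C5-C1 ahead, though not by enough on every measure for a firm call.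

Then we take the distances from C5 to C4 and to C1 once again. 97% into the stretch of the path in which the bonds change, the electronic energy at B3LYP-D3(BJ)/def2-SVP in the gas phase stands at 23.4 kcal/mol below the complex of the two partners; C5-C4 is 1.76 Å long (bond order 0.85), C5-C1 is 1.42 Å long (1.04). The point at 97% of that stretch is not the path's end: its energy stands 30.5 kcal/mol above the minimum at the product end of the path. The step comes with a reaction energy of -53.9 kcal/mol in electronic energy between the minima at the two ends of the path at B3LYP-D3(BJ)/def2-SVP in the gas phase.

How many stages does the path run in? The blind forecast that the path would run in one stage holds: the path runs in one stage.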